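Student: For the step `C[C:7]([CH:9]=[CH2:1])=[CH2:8].c1csc([CH:3]=[O:5])c1>>C[C:7]1=[CH:9][CH2:1][O:5][C@H:3](c2cccs2)[CH2:8]1`, which bonds change, and how far does its barrier shift between two kinds of calculation?

Tutor: Two bonds have to be made, C8-C3 and C1-O5, and each joins one molecule to the other. The step drawn here, read from left to right, is a hetero-Diels-Alder reaction of a diene with a heterodienophile. Take the partners one at a time. The diene `[CH2:1]=[CH:9][C:7](=[CH2:8])C` is isoprene, a chain of four carbons, C8, C7, C9 and C1, with double bonds between C8 and C7 and between C9 and C1, and a single bond between C7 and C9. C7 carries a methyl group and has no hydrogen, C9 carries one hydrogen, and C8 and C1 are the two methylene ends. The heterodienophile `[O:5]=[CH:3]c1cccs1` is an aldehyde: C3 carries one hydrogen, is double-bonded to O5, and is attached to a thiophene ring at the ring carbon next to sulfur. O5 has no other neighbour. Nothing breaks outright. C8-C3 forms between a methylene end and the aldehyde carbon, and C1-O5 forms between the other methylene end and the oxygen. C8-C7 drops to a single bond, C9-C1 drops to a single bond, C3-O5 drops to a single bond, and C7-C9 rises to a double bond. The product `C[C:7]1=[CH:9][CH2:1][O:5][C@H:3](c2cccs2)[CH2:8]1` holds a new six-membered ring with one oxygen in it and one double bond. C3 now bears hydrogen, the thiophene ring, O5 and C8, and is drawn with one configuration.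

Barriers from the separated molecules, in electronic energy, in the gas phase, on geometries optimised at B3LYP-D3(BJ)/def2-SVP. The path computed for this step runs through the exo saddle point, though the endo one is lower in energy. From B3LYP-D3(BJ)/def2-SVP to B3LYP-D3(BJ)/def2-TZVP this step's barrier goes from 22.8 kcal/mol to 26.7 kcal/mol: by +3.9 kcal/mol. Its class, 638 steps computed alike, has a median of +3.9 kcal/mol for that change, with eight of ten from +3.0 kcal/mol to +4.9 kcal/mol: this step lies inside that span. For a next step of this class computed alike: add the class's median to the barrier at B3LYP-D3(BJ)/def2-SVP and allow for 1.0 kcal/mol: in eight of ten or more of these steps the sum lay that near the barrier at B3LYP-D3(BJ)/def2-TZVP. On this step itself 22.8 kcal/mol with the median added gives 26.7 kcal/mol, 0.0 kcal/mol from the 26.7 kcal/mol at B3LYP-D3(BJ)/def2-TZVP: within that allowance; with nothing added the two barriers lie 3.9 kcal/mol apart; this step is one of the 638 steps counted.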